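Which bonds have to be made and which broken, and between which labelled atoms, in `C[CH:8]=[C:5]=O.CC(C)(C)[CH:7]=[O:3]>>CC(C)(C)[C@H:7]1[C@@H:8](C)[C:5](=O)[O:3]1`? The step drawn here, read from left to right, is a [2+2] cycloaddition of a ketene with a carbonyl compound to a beta-lactone. Look at the two partners. On the left you have the ketene `CC=C=O` and the aldehyde `CC(C)(C)C=O`; on the right stands the product `C[C@H]1C(=O)O[C@H]1C(C)(C)C`.

Take the new bonds. C8-C7 forms, and it joins the methyl-bearing carbon of the ketene to the carbonyl carbon of the aldehyde. C5-O3 forms, and it joins the central carbon of the ketene to the aldehyde oxygen. What becomes of the bonds already there? C8-C5 is drawn as a double bond in the ketene and drops to a single bond. C7-O3 is drawn as the double bond of the aldehyde and drops to a single bond. So nothing is cut apart here: two double bonds become single bonds, and two new single bonds appear.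

Now count neighbours, as you can with any drawing. C8 goes from three neighbours to four, and so does C7. C5 goes from two neighbours to three. O3 goes from one neighbour to two.

What does each reacting atom carry? C8 carries a methyl group and one hydrogen, and it keeps both. C7 carries a tert-butyl group and one hydrogen, and it keeps both as well. The carbon attached to C7 holds three methyl groups and no hydrogen. C5 carries no hydrogen at all: beside C8 it holds the ketene oxygen, and that carbon-oxygen double bond stands in the product as drawn in the ketene. O3 carries nothing beyond C7 in the aldehyde.

And the product? It holds a four-membered ring. Walk round it and you pass O3, C7, C8, C5 and come back to O3. The tert-butyl group stands on C7, right beside O3, and the methyl group stands on C8, right beside C5. C7 and C8 are ring neighbours, and each is drawn as a stereocentre with its configuration fixed. C5 is the carbonyl carbon of the beta-lactone.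

Energies are electronic, at B3LYP-D3(BJ)/def2-SVP in the gas phase, counted from the complex of the two partners; how far a bond has come means the share made of its change in Wiberg bond order between the path's two ends. The barrier comes to 27.4 kcal/mol, the reaction energy to -24.4 kcal/mol. At the saddle point C8-C7 measures 2.29 Å (bond order 0.30) and C5-O3 measures 1.82 Å (bond order 0.40). The 342 steps of its class, computed alike, have a median of 34% for how far the two forming bonds have come at the saddle point, and eight of ten lie between 29% and 41%; here it is 35% on the mean: this step lies inside that span. Up to a reaction energy of -30.7 kcal/mol, their median, these steps make up the more downhill half, with saddle points at a median of 32%; the other half at 36%: 4 points apart, the more downhill half the less far along, but step by step the tie is weak (a correlation of +0.33 between reaction energy and progress; under +0.50): in this class the two halves do not part clearly; this step is of the less downhill half. Its class beside two others computed alike, in the order of their median reaction energies; each gives that median and the median of how far the bonds have come at the saddle points: 1,461 steps of the kind a 1,3-dipolar cycloaddition of a nitrile oxide to an alkene: -34.6 kcal/mol, 26%; this step's own class, 342 steps: -30.7 kcal/mol, 34%; 382 steps of the kind an azide-tetrazole ring closure: +0.9 kcal/mol, 36%. A next step of this step's class has 7 points to allow for around the class's median: eight of ten or more of its steps keep within that. At the more reliable ωB97M-V/def2-TZVP the median reaction energy for the 1,3-dipolar cycloaddition of a nitrile oxide to an alkene would be about -45 kcal/mol in place of -34.6 kcal/mol. At ωB97M-V/def2-TZVP the median reaction energy for the azide-tetrazole ring closure would be about -5 kcal/mol in place of +0.9 kcal/mol, so over half of the steps counted for it are downhill, not uphill.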